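Bonds to make in `F[C:7][F:1].CC[C:3]#[C:8]OC(F)(F)F>>CC[C:3]1=[C:8](OC(F)(F)F)[C@@:7]1(F)[F:1]`: C7-C3 and C7-C8 form, and the drawing marks nothing as breaking outright. Note to self: go through the species one at a time and keep the atoms straight.

Left side, first partner: `F[C:7][F:1]`, a carbene, whose carbon C7 has two bonds, one to F1 and one to a second fluorine atom, and bears no hydrogen. Left side, second partner: `CC[C:3]#[C:8]OC(F)(F)F`, an alkyne, with C3 and C8 joined by the triple bond. Right side: `CCC1=C(OC(F)(F)F)C1(F)F`, one molecule bearing every atom of both partners, so nothing leaves. This product has a three-membered ring, all carbon.

The step drawn here, read from left to right, is an addition of a singlet carbene to an alkyne (a cyclopropene forms).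

Now the reacting atoms. C3 bears an ethyl group, attached through its methylene end, and the methyl end points to nothing else of interest. C8 bears the oxygen of a trifluoromethoxy group. That oxygen is the atom next to C8, and it links C8 to a carbon with three fluorine atoms. The two ends of the alkyne are therefore different: C3 has a carbon substituent and C8 an oxygen substituent. Neither end has a hydrogen on it.

The ring members in the product are C3, C8 and C7. C3-C8 is drawn triple in the alkyne and double in the product, and it stays a bond throughout the drawing. C3 still bears the ethyl group, C8 still bears the trifluoromethoxy group, and each is now also bonded to C7. C7 has four bonds as drawn on the right: one to F1, one to the second fluorine, C7-C3 and C7-C8. Both fluorines stay on C7, so this ring carbon bears two fluorine atoms and no hydrogen. Both new bonds end on the one carbon, C7, and start from the two ends of a single alkyne, so the ring closes in the same step.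

Energies are electronic, at B3LYP-D3(BJ)/def2-SVP in the gas phase, counted from the complex of the two partners; how far a bond has come means the share made of its change in Wiberg bond order between the path's two ends. The step has a barrier of 4.8 kcal/mol and a reaction energy of -58.9 kcal/mol. At the saddle point C7-C3 measures 2.57 Å (bond order 0.24) and C7-C8 measures 2.09 Å (bond order 0.30). On the mean the two forming bonds have come 26% of their way at the saddle point; the 207 steps of its class computed alike show a median of 27%, eight of ten between 20% and 36%: this step lies inside that span. Cut in two at their median reaction energy, -55.8 kcal/mol, these steps part so: the more downhill half has its saddle points at a median of 25%, the other half at 32%: in this class the bonds have come less far at the saddle points of the more downhill steps; this step is of the more downhill half. Three classes computed alike, in the order of their median reaction energies, each with that median and with the median of how far the bonds have come at its saddle points: this step's own class, 207 steps: -55.8 kcal/mol, 27%; 379 steps of the kind a [2+2] cycloaddition of a ketene with a carbonyl compound to a beta-lactone: -30.4 kcal/mol, 34%; 54 steps of the kind a [2+2] cycloreversion of a 4-alkylidene beta-lactone to two ketenes: +24.5 kcal/mol, 57%. On a next step of this step's class allow for 9 points to either side of the class's median: eight of ten or more of its steps lie within that; less far the more downhill that next step is.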